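The forecaster could see this much: `O=C([CH:4]=[CH2:5])N1N=Cc2c([C@H]1CCC)cccc2.[N:2](C)([CH2:3])C>>CCC[C@H]1N(C([CH:4][CH2:5][CH2:3][N:2](C)C)=O)N=Cc2ccccc21`. It saw the structures and the bonds that change, and it saw no number of the calculation.

On the left, C3 carries the unpaired electron and is bonded to N2, which bears two methyl groups. C4 and C5 form the alkene, and C4 is attached to a carbonyl group whose carbon sits on a ring nitrogen. On the right, C5-C3 forms, C5-C4 becomes a single bond, and C4 is the radical centre. The change drawn is an attack of a carbon radical at the methylene carbon of an alkene that bears a carbonyl group.

How long should the forming bond be at the saddle point? The forecaster reasoned that the lone pair on N2 would make the radical at C3 strongly nucleophilic. It expected the alkene to be electron-poor, with its largest acceptor coefficient at C5. The forecaster reasoned that trading a pi bond for a stronger sigma bond would give a strong driving force. It expected a long forming bond at the transition state, slightly longer than for a simple alkyl radical adding to an unactivated alkene.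

How high should the barrier be? The forecaster pictured the partners as bound by dispersion and by contact with the polar amide-like group. It reasoned that part of this binding would be lost at the saddle point. That loss should make the barrier larger than one counted from separated partners.

The calculation now takes over. The scale is gas-phase electronic energy, from the two partners' complex. The neural network potential OrbMol v2 gave both energies and geometries.

How far apart are the two carbons that bond? In the calculation, the product has C5-C3 of length 1.56 Å at the path's product end. The saddle point shows C5-C3 of length 2.48 Å at the transition state. The forecast of 2.38 Å for C5-C3 is 0.10 Å shorter than the calculated value.

What do the neighbouring bonds look like? The alkene bond shows C5-C4 of length 1.33 Å at the path's reactant end, C5-C4 at 1.35 Å at the transition state and C5-C4 at 1.47 Å at the end of the path. The bond from the radical carbon to its nitrogen shows N2-C3 measuring 1.38 Å in the path's first minimum, N2-C3 at 1.36 Å in the transition state and N2-C3 at 1.45 Å at the product end of the path.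

How much energy separates the two sides? The step has a -19.3 kcal/mol reaction energy, from one end of the path to the other.

How high does the barrier lie? The calculation yields a 2.2 kcal/mol barrier. The blind forecast of 5.0 kcal/mol for the barrier lies 2.8 kcal/mol over the calculated value. The start is one located arrangement of the partners, in one conformer, which need not be the lowest. The potential approximates ωB97M-V in def2-TZVPD.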